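Across `CC(=O)c1ccc(/[N:5]=[CH:4]/[CH:2]=[C:8](/C)[CH3:6])cc1>>CC(=O)c1ccc([NH:5]/[CH:4]=[CH:2]\[C:8](C)=[CH2:6])cc1`, the bond H6-N5 has to be made and the bond H6-C6 has to be broken.

As drawn, from left to right, this step is a [1,5] sigmatropic shift of hydrogen from a methyl group, cis to the imine carbon and facing the lone pair of nitrogen, to the nitrogen of a 1-azadiene, giving a dienamine.

What is the molecule on the left? It is an imine with a carbon-carbon double bond attached at the imine carbon. The double bonds of its chain are C4-N5 and C8-C2, and C2-C4 is the single bond between them. N5 carries a phenyl ring with an acetyl group in the para position, and across C4-N5 that ring stands trans to C2.

Where is the hydrogen on the left? C8 carries two methyl groups. C6 is the carbon of one of them, and H6 is one of its three hydrogens. C6, C8, C2, C4 and N5 make a chain of five atoms, and H6 is bonded to one end of it.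

What is the molecule on the right? It has the same atoms, so the two sides are isomers, and neither carries a formal charge. The former H6 is bonded to N5, the other end of the chain, and this N-H bond is new. The bond H6-C6 is gone, and C6 is a methylene end with two hydrogens.

How are the double bonds drawn on the right? C4-N5 drops to a single bond, and C8-C2 drops to a single bond. C2-C4 rises to a double bond, and C6-C8 rises to a double bond. The double bond C2-C4 is cis: N5 and C8 stand on the same side of it.

The class is one in which one molecule becomes another; a reaction energy here is the product side's energy less the reactant side's, taken between the reactant and the product, each at its lowest located minimum; energies, geometries and harmonic frequencies alike come from B3LYP-D3(BJ)/def2-SVP, gas phase.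

This step's reaction energy is 0.7 kcal/mol in electronic energy and 1.6 kcal/mol with zero-point energy: a correction of +0.9 kcal/mol.

Every vibration keeps some energy even at absolute zero, its zero-point energy; no molecule is gained or lost here, so the correction reflects stiffer or softer vibrations, not more or fewer of them.

Taking every class together, over 14,077 computed steps in which one molecule becomes another, none larger than 26 non-hydrogen atoms, 0.0 kcal/mol is the median correction, and from -0.9 kcal/mol to +1.8 kcal/mol lie four in five; where no class is known, nothing is added to the electronic reaction energy; keep a margin of 1.8 kcal/mol.

Counting this class alone, 71 steps give a median correction of +0.9 kcal/mol, four in five between +0.8 kcal/mol and +1.2 kcal/mol; the step told here stands inside that range.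

Knowing the class sharpens the estimate: add 0.9 kcal/mol to the electronic reaction energy of a further step to reach the one with zero-point energy, margin 0.3 kcal/mol, as far as that range reaches from the median; it is the correction's spread that the margin measures: how accurate the reaction energy is at this level is another matter.

Worked on this step, the rule by the count of molecules keeps 0.7 kcal/mol; computed: 1.6 kcal/mol; 0.9 kcal/mol apart, inside the count's margin of 1.8 kcal/mol.

The class's rule on this step: 0.7 kcal/mol plus 0.9 kcal/mol gives 1.6 kcal/mol, which is the computed value to the tenth; on this step the class's rule is the closer of the two.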